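Read as drawn, the step `CC1(C)C[C@@H:2]2[CH:3]=[N:5][C@H:1]1[N:8]=[N:9]2>>CC1(C)C[CH:2]=[CH:3][N:5]=[CH:1]1.[N:9]#[N:8]` has one hydrogen on each of C1, C2 and C3, with a ring carbon bearing two methyl groups next to C1 and a methylene group next to C2. The step drawn here, read from left to right, is a retro-Diels-Alder loss of dinitrogen from the bicyclic adduct of an azine and an alkene. On the left stands a single molecule, `CC1(C)C[C@@H:2]2[CH:3]=[N:5][C@H:1]1[N:8]=[N:9]2`, a bicycle with C1 and C2 as its bridgeheads. Three bridges of two atoms join them: N8 and N9, doubly bonded to each other; C3 and N5, also doubly bonded to each other; and the methylene carbon with the carbon bearing the two methyl groups. On the right stand two molecules. One is `CC1(C)[CH:1]=[N:5][CH:3]=[CH:2]C1`, a six-membered ring of five carbons and N5; the other is dinitrogen, `[N:9]#[N:8]`, made up of N8 and N9. The bonds C2-N9 and N8-C1 break, and no pair of atoms that stands apart on the left is bonded on the right. C2-C3 rises to a double bond, C1-N5 rises to a double bond, N5-C3 drops to a single bond, and N9-N8 rises to a triple bond. C1 and C2 are drawn as stereocentres on the left; on the right each is a doubly bonded carbon with one hydrogen. One set of geometries, optimised at B3LYP-D3(BJ)/def2-SVP, serves both levels; each reaction energy is taken between the separate, relaxed molecules of the two sides; all energies are electronic energies in the gas phase. From M06-2X/def2-TZVP to ωB97M-V/def2-TZVP this step's reaction energy goes from -35.6 kcal/mol to -33.8 kcal/mol; that is a shift of +1.8 kcal/mol. Within the class, over 538 counted steps, the same change of level shifts the reaction energy by +2.1 kcal/mol in the median, by +1.8 kcal/mol to +2.5 kcal/mol in eight of ten; this step is among those counted and lies at the lower end of that span. As to a further step of the class, the class's rule gives its reaction energy at ωB97M-V/def2-TZVP as the one at M06-2X/def2-TZVP plus 2.1 kcal/mol, give or take 0.4 kcal/mol (how far the span above reaches from its median); the margin is on the shift between the two levels alone, not on how accurate either level is. Applied to this step, the rule turns -35.6 kcal/mol into -33.5 kcal/mol (plus 2.1 kcal/mol), against -33.8 kcal/mol at ωB97M-V/def2-TZVP; 0.3 kcal/mol apart, inside the margin.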